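Look first at what sits on the reacting atoms, because you can read a lot off the two partners before any energy appears. `C=C=O` is the parent ketene: a methylene end, a central carbon and an oxygen in one unbranched chain, with hydrogens on the methylene end and no other substituent. `CC(Cl)=C=O` has the same kind of chain, a carbon doubly bonded to a carbon doubly bonded to an oxygen, but its terminal carbon carries a methyl group and a chlorine atom.

Now label the atoms that take part, and write the step out: `C=[C:7]=[O:1].C[C:8](Cl)=[C:5]=O>>C=[C:7]1[O:1][C:5](=O)[C@:8]1(C)Cl`.

Which atom is which? In the parent ketene, C7 is the central carbon, bonded to the methylene end on one side and to O1 on the other. In its partner, C8 bears the methyl group and the chlorine, and C5 is the neighbouring carbon with the carbonyl oxygen on it.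

What has to happen? You can follow it atom by atom. C8-C7 forms, which joins the substituted carbon of one molecule to the central carbon of the other. C5-O1 forms as well, which joins the oxygen of the parent ketene to the carbonyl carbon of its partner. C8-C5 drops to a single bond, and C7-O1 drops to a single bond.

Now walk around the product: from C7 to O1, on to C5, on to C8, and back to C7. What have you drawn? The product is a ring ester, and its ring is four-membered, with three carbons and one oxygen. The methylene end stays outside the ring, doubly bonded to C7. The second oxygen also stays outside, as the carbonyl oxygen on C5. C8 now holds four different groups: the methyl, the chlorine, C7 and C5. All three drawn structures are neutral, with no formal charge on any atom.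

No structure was relaxed in a solvent: each number there rests on single points at the gas-phase geometries and is set against the gas phase; energies are electronic, at B3LYP-D3(BJ)/def2-SVP, the barrier counted from the complex of the two partners; 0.5 kcal/mol or less counts as about the same.

The calculation gives this step a barrier of 22.1 kcal/mol in the gas phase.

For acetonitrile, the conductor-like model lowers the barrier by 3.7 kcal/mol; SMD lowers it by 3.5 kcal/mol.

For toluene, the conductor-like model lowers the barrier by 1.9 kcal/mol; SMD lowers it by 1.6 kcal/mol.

Acetonitrile leaves the barrier 1.8 kcal/mol below where toluene leaves it, both in the conductor-like model.

Charges are IAO charges.

The labelled atoms are the central carbon C7 and the oxygen O1 of the parent ketene, and the substituted carbon C8 and the carbonyl carbon C5 of its partner; C8-C7 and C5-O1 form, and C8-C5 and C7-O1 each drop to a single bond.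

Signs aside, the labelled atoms bear about as much charge at the transition state as at the reactant end of the path.

In every 100 steps computed alike whose labelled atoms bear about as much charge, signs aside, at the transition state, acetonitrile in the conductor-like model lowers the barrier in 51, raises it in 16 and leaves it about the same in 33: this step belongs to the 51 with the lower barrier; in SMD acetonitrile lowers this step's barrier.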